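`C[C:6]([CH3:8])=[C:5](C)[N-:2][N+:9]#[C:4]c1ccccc1Cl`

Find two bonds in this reaction, H8-C4, which forms, and H8-C8, which breaks: `C[C:6]([CH3:8])=[C:5](C)[N-:2][N+:9]#[C:4]c1ccccc1Cl>>C[C:6](=[CH2:8])/[C:5](C)=[N:2]\[N:9]=[CH:4]\c1ccccc1Cl`. The step drawn here, read from left to right, is a [1,6] shift of hydrogen from a methyl group, cis to the dipole on the far carbon of the vinyl group, to the nitrile carbon of an N-vinyl nitrile imine, giving an azine. This shift is one of two rival steps of this nitrile imine, and this calculation does not show it to beat the other, ring closure to a 4H-pyrazole.

What is the reactant, atom by atom? Start at C4, the nitrile carbon: it carries no hydrogen, only a benzene ring with a chlorine on the ring carbon next to the point of attachment, and it is triple-bonded to N9. N9 bears the formal plus charge, N2 beside it bears the formal minus charge, and N2 is bonded to C5. C5 carries a methyl group and is double-bonded to C6. C6 carries two methyl groups, and one of them is C8, with H8 among its three hydrogens.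

What do you find in the product? H8 passes from C8 to C4, and C4 now bears one hydrogen and its chlorinated ring. C8 keeps two hydrogens as a methylene end. C8-C6 rises to a double bond, C6-C5 drops to a single bond, and C5-N2 rises to a double bond. N9-C4 is a double bond in the product, where the reactant has a triple bond. And the formal charges? The azine as drawn carries none on any atom.

Every structure stays as optimised in the gas phase; a solvent model changes the energy alone; the barriers told here are electronic energies, all at B3LYP-D3(BJ)/def2-SVP; the zero of every barrier is the reactant at its lowest located minimum. This step's barrier is 24.5 kcal/mol in the gas phase and 24.0 kcal/mol in a conductor-like polarizable continuum model of toluene; that makes a shift of -0.5 kcal/mol. Among the steps counted for the class, 99 in all, the barrier shifts by a median of -0.3 kcal/mol, in eight of ten steps by -0.5 kcal/mol to -0.1 kcal/mol; this step is one of the counted; it lies at the lower edge of that span. With a further step of the class in view, the barrier in the conductor-like model of toluene is estimated as the one in the gas phase less 0.3 kcal/mol; that estimate has a margin of 0.2 kcal/mol, the span's greatest distance from the median; the margin is as wide as the shift scatters in the class and says nothing of a model's accuracy; with 0.2 kcal/mol of margin on 0.3 kcal/mol, eight cases of ten share the sign of the shift, while its size runs from -0.5 kcal/mol to -0.1 kcal/mol: which way is settled, how far is not. Carried out on this step, the rule gives 24.5 kcal/mol less 0.3 kcal/mol, that is 24.2 kcal/mol, while the conductor-like model of toluene gives 24.0 kcal/mol; the gap, 0.2 kcal/mol, lies inside the margin; without the 0.3 kcal/mol of the rule the gap is 0.5 kcal/mol.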